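What changes in this step, bond by bond, and what can I carry from it to a further step of the same kind?

Start with the groups drawn at the reacting atoms in the left-hand molecule, `C/[C:6]([CH3:1])=[C:5](\c1c(F)c(F)c(F)c(F)c1F)[CH:3]=[O:2]`. C6 carries two methyl groups, and one of them, C1, holds the hydrogen H1. C6 is joined by a double bond to C5, and C5 bears a pentafluorophenyl ring, five fluorine atoms on its six carbons, and the aldehyde carbon C3. C3 carries one hydrogen and a double bond to the oxygen O2, which has no hydrogen in this molecule. The right-hand molecule is `C[C:6](=[CH2:1])/[C:5](c1c(F)c(F)c(F)c(F)c1F)=[CH:3]\[OH:2]`. The step drawn here, read from left to right, is a [1,5] sigmatropic shift of hydrogen from a methyl group, cis to the carbonyl group, to the oxygen of an enone or enal, giving a dienol.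

Now take the drawing atom by atom. The atoms C1, C6, C5, C3 and O2 form a chain of five, and H1 passes from one end, C1, to the other, O2. The H1-O2 bond forms, and O2 is now the oxygen of a hydroxyl group on C3. The H1-C1 bond breaks, and C1 is left as a methylene end with two hydrogens. C1-C6 rises to a double bond. C6-C5 drops to a single bond. C5-C3 rises to a double bond. C3-O2 drops to a single bond. The two sides are neutral isomers of each other.

Reaction energies are differences between the reactant and the product, each at its lowest located minimum; one set of geometries, optimised at B3LYP-D3(BJ)/def2-SVP, serves both levels; all energies are electronic energies in the gas phase. From M06-2X/def2-TZVP to ωB97M-V/def2-TZVP this step's reaction energy goes from 6.7 kcal/mol to 8.6 kcal/mol; the shift is +1.9 kcal/mol. In this class, with 153 steps counted, the median shift is +1.8 kcal/mol, with eight of ten between +1.5 kcal/mol and +2.0 kcal/mol; this step, one of those counted, lies inside that span. On a further step of the class, the estimate of the reaction energy at ωB97M-V/def2-TZVP is the value at M06-2X/def2-TZVP plus 1.8 kcal/mol; 0.3 kcal/mol is the margin, as far as that span reaches from the median; that margin is on the change of level alone. Worked on this step, 6.7 kcal/mol plus 1.8 kcal/mol makes 8.5 kcal/mol; at ωB97M-V/def2-TZVP the calculation gives 8.6 kcal/mol; the two values lie 0.1 kcal/mol apart, inside the margin.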